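`C[C:3](c1ccccc1)=[N+:6]=[N-:4].[CH:7]#[CH:1]>>C[C@:3]1(c2ccccc2)[N:6]=[N:4][CH:1]=[CH:7]1`

`C[C:3](C#N)=[N+:6]=[N-:4].[CH:7]#[CH:1]>>C[C@:3]1(C#N)[N:6]=[N:4][CH:1]=[CH:7]1`

Taken from left to right as drawn, each of the two reactions is a 1,3-dipolar cycloaddition of a diazo compound to an alkyne.

Note to self: the one thing swapped between the two drawings is the group on C3, phenyl in the phenyl member, cyano in the cyano member. The left-hand side of the phenyl member holds two molecules: `C[C:3](=[N+:6]=[N-:4])c1ccccc1`, where C3 carries a methyl group and the phenyl group, and ethyne, with C7 triple-bonded to C1. The left-hand side of the cyano member holds ethyne and `C[C:3](C#N)=[N+:6]=[N-:4]`, where C3 carries a methyl group and the cyano group. In both diazo compounds the chain runs C3, N6, N4, with a formal plus charge on N6 and a formal minus charge on N4. The right-hand side of each member is one molecule, a ring of five atoms running C3, N6, N4, C1, C7, with no formal charges. For both members, C3-C7 forms and N4-C1 forms, and these two new bonds close the ring. C3-N6 drops to a single bond. C7-C1, triple on the left, is double on the right. The drawing marks no bond as broken. The changed group sits directly on C3, an atom whose bonds change, on both sides: on the end carbon of the diazo chain at the left, on a ring carbon at the right.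

For both members the reaction energy is taken between the separate, relaxed molecules of the two sides, right-hand side less left-hand side; reactants and products keep the structures optimised at B3LYP-D3(BJ)/def2-SVP, where their harmonic frequencies are computed as well; two reaction energies within 1.0 kcal/mol of each other are too close to call; otherwise the more negative one is named as the lower; neither the level nor the medium changes: each number is a reaction energy at B3LYP-D3(BJ)/def2-SVP in the gas phase; each free energy is that of ideal gases at 1 atm and 298.15 K; where two molecules become one, the free motion of two is traded for vibration in one, and the entropy so lost puts the reaction energy in free energy above the electronic one.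

In electronic energy the phenyl member shows a reaction energy of -49.6 kcal/mol, the cyano member one of -48.7 kcal/mol: a difference of 0.9 kcal/mol, too close to call.

In free energy, -33.8 kcal/mol is computed as the reaction energy of the phenyl member, -32.3 kcal/mol as that of the cyano member; the two differ by 1.5 kcal/mol, with the phenyl member the lower.

Run the cyano member's reaction forwards and the phenyl member's backwards, on paper: the energy of that exchange is the cyano member's reaction energy less the phenyl member's.

Between electronic energy and free energy the shifts in reaction energy are +15.8 kcal/mol for the phenyl member, +16.4 kcal/mol for the cyano member; that takes the difference from +0.9 kcal/mol to +1.5 kcal/mol: a change of 0.6 kcal/mol.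

For this class the count runs over 329 pairs, which draw on 315 reactions: a pair's difference changes by a median of 0.5 kcal/mol, against 17.5 kcal/mol for a reaction energy alone, both as sizes; in eight pairs out of ten the change is 1.3 kcal/mol or less; a lower member is named in electronic energy in 261 pairs; in free energy that member stays lower in 231, gives way in none, and the call is too close in 30; this pair is one of the pairs counted for the class.

On a further pair from this class, the difference in electronic energy serves as the estimate in free energy, to within 1.3 kcal/mol eight times out of ten; the ranking is kept in 231 of 261 ranked pairs; one reaction energy alone shifts by 17.5 kcal/mol in the median, at least double the 0.5 kcal/mol of a difference; the 1.3 kcal/mol reflects how the differences scatter, not how accurate the harmonic treatment is.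

This pair: a change of 0.6 kcal/mol in the difference, within the 1.3 kcal/mol that covers eight pairs in ten; the call is too close in electronic energy; in free energy the lower reaction energy belongs to the phenyl member.

How often such an estimate holds was counted on some computed cases of the class; for further cases it may hold less often.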